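From `[CH:3]#[N+:2][CH2-:9].C[C:5](C1CC1)=[CH2:7]>>C[C@@:5]1(C2CC2)[CH2:9][N:2]=[CH:3][CH2:7]1`, the bonds to be made are C3-C7 and C9-C5, and C7-C5 drops to a single bond. As drawn, from left to right, this step is a 1,3-dipolar cycloaddition of a nitrile ylide to an alkene. The nitrile ylide `[CH:3]#[N+:2][CH2-:9]` is a chain of three heavy atoms. C3 carries one hydrogen and is triply bonded to N2, which holds a formal positive charge. N2 is singly bonded to C9, a methylene carbon with a formal negative charge. The two ends of this chain, C3 and C9, are the atoms that take up new bonds, and N2 stands between them. The alkene `C[C:5](C1CC1)=[CH2:7]` has a terminal methylene carbon, C7, doubly bonded to C5. C7 carries two hydrogens and no other group. C5 carries a methyl group and a cyclopropyl group, and the three-membered ring of that group stands outside the bond changes. The two alkene carbons are thus differently substituted, so the two ways of joining the ends give different products. The reaction as drawn joins C3, the end with one hydrogen, to the unsubstituted C7, and it joins the methylene end C9 to the disubstituted C5. New in `C[C@:5]1(C2CC2)[CH2:7][CH:3]=[N:2][CH2:9]1` is a five-membered ring of C5, C9, N2, C3 and C7, with three ring atoms from the ylide and two from the alkene. The ring holds a double bond between N2 and C3, and the formal charges of the ylide are gone. C5 now bears four carbon substituents and is drawn as a stereocentre with one configuration. On geometries from B3LYP-D3(BJ)/def2-SVP throughout: electronic energies in the gas phase, with barriers from the separated molecules. From B3LYP/def2-SVP to B3LYP-D3(BJ)/def2-SVP this step's barrier goes from 14.6 kcal/mol to 7.6 kcal/mol: by -7.0 kcal/mol. Over 104 steps of the class, computed alike, that change has a median of -7.1 kcal/mol; its middle eight tenths run from -8.1 kcal/mol to -6.3 kcal/mol: this step lies inside that span. The barrier at B3LYP/def2-SVP with the class's median added came within 1.0 kcal/mol of the barrier at B3LYP-D3(BJ)/def2-SVP in eight of ten or more of these steps: allow for as much on a next step of the class. For this step the sum is 7.5 kcal/mol and the barrier at B3LYP-D3(BJ)/def2-SVP 7.6 kcal/mol: 0.1 kcal/mol apart, within the allowance; with nothing added the two barriers lie 7.0 kcal/mol apart; this step is itself among the 104 steps counted.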